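The methyl member: `Clc1cccc([C:7]#[N+:1][O-:9])c1.C[C:6]#[CH:4]>>C[c:6]1[o:9][n:1][c:7](-c2cccc(Cl)c2)[cH:4]1`. The methoxy member: `Clc1cccc([C:7]#[N+:1][O-:9])c1.CO[C:6]#[CH:4]>>CO[c:6]1[o:9][n:1][c:7](-c2cccc(Cl)c2)[cH:4]1`. Taken from left to right as drawn, each of the two reactions is a 1,3-dipolar cycloaddition of a nitrile oxide to an alkyne.

A single group separates the two reactions: the methyl member has a methyl group on C6 where the methoxy member has a methoxy group, attached through its oxygen. The left-hand side of each member holds two molecules. One is the same in both: a nitrile oxide with a chlorophenyl ring on C7, C7 triply bonded to N1, and N1 bonded to O9, with a formal positive charge on N1 and a formal negative charge on O9. The other is an alkyne, with C4 and C6 joined by a triple bond, a hydrogen on C4 and the changed group on C6. The right-hand side of each member holds one molecule, with a five-membered ring running C6, O9, N1, C7, C4 and back to C6. C7-C4 and O9-C6 are new bonds in both members. The triple bonds C7-N1 and C4-C6 are gone; each pair of atoms stays bonded within the ring, and the formal charges are gone as well. The changed group stands on C6 on both sides, directly on an atom whose bonds change: on the left-hand side at the end of the triple bond, on the right-hand side on the ring carbon that holds O9.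

The four numbers rest on the structures optimised in the gas phase; what is compared throughout is the electronic reaction energy at B3LYP-D3(BJ)/def2-SVP; for both members the reaction energy is taken between the separate, relaxed molecules of the two sides, right-hand side less left-hand side; which member has the lower, that is the more negative, reaction energy is said only for differences above 1.0 kcal/mol. The methyl member has a reaction energy of -82.4 kcal/mol in the gas phase, the methoxy member one of -91.1 kcal/mol; the difference comes to 8.7 kcal/mol, and the lower value belongs to the methoxy member. In a conductor-like polarizable continuum model of acetonitrile, -80.8 kcal/mol is computed as the reaction energy of the methyl member, -88.9 kcal/mol as that of the methoxy member: the methoxy member is lower in reaction energy by 8.1 kcal/mol. Subtracting the methyl member's reaction energy from the methoxy member's gives the energy of a formal exchange: the methoxy member's reaction forwards, the methyl member's backwards. The step from the gas phase to the conductor-like model of acetonitrile changes the reaction energy of the methyl member by +1.6 kcal/mol and that of the methoxy member by +2.2 kcal/mol; that takes the difference from -8.7 kcal/mol to -8.1 kcal/mol: a change of 0.6 kcal/mol. In this class, where 245 pairs of 172 reactions are counted, signs aside, the median is 2.1 kcal/mol for a reaction energy's shift and 0.4 kcal/mol for a difference's change, and 0.9 kcal/mol bounds the change in eight pairs out of ten; for the 156 pairs that can be ranked in the gas phase, the ranking in the conductor-like model of acetonitrile is the same in 139, reversed in none and too close to call in 17; the pairs counted for the class include this pair. If a pair is a new one of this class, the difference in the gas phase serves as the estimate in the conductor-like model of acetonitrile, to within 0.9 kcal/mol eight times out of ten; the ranking is kept in 139 of 156 ranked pairs; single reaction energies are shifted at least twice as much, 2.1 kcal/mol against 0.4 kcal/mol in the median; what is measured is the change of medium, not the error of the continuum model. This pair's own difference changes by 0.6 kcal/mol between the two settings, within the rule's 0.9 kcal/mol; in the gas phase as in the conductor-like model of acetonitrile, the lower reaction energy belongs to the methoxy member.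

How often such an estimate holds was counted on some computed cases of the class; for further cases it may hold less often.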